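Let us put the drawing on the board: `C1(=C(O)CNC1=O)C(/[CH:5]=[CH:6]/C(=C/c1ccccc1)Cl)=O.[CH:7]1=[CH:4]C[CH:1]=[CH:3]1>>c1ccc(/C=C(/[C@H:6]2[C@@H:4]3C[C@H:1]([C@@H:5]2C(C2=C(O)CNC2=O)=O)[CH:3]=[CH:7]3)Cl)cc1`. The substrate holds a five-membered ring with a ring nitrogen, a ring carbonyl and an enol hydroxyl group. A ketone carbonyl joins that ring to C5. C5 is double-bonded to C6, and C6 carries a chlorinated alkenyl arm that bears a phenyl ring. The cyclopentadiene is a five-membered ring closed by a methylene group. Its double bonds are C4-C7 and C3-C1, with the single bond C7-C3 between them. Comparing the two sides of the arrow, we see that C6-C4 forms and C5-C1 forms. C5-C6 becomes single. C4-C7 and C3-C1 each drop to a single bond, and C7-C3 becomes a double bond.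

Read left to right, the step is a Diels-Alder reaction.

Let us now cover up the calculation and ask what a forecaster made of this drawing. The forecaster was shown the structures, the bonds that change, the method and what was asked, and no number. The forecaster reasoned that the enol hydroxyl group beside the ketone carbonyl would act like a built-in mild acid. The forecaster reasoned that this would lower the acceptor orbital, with its largest coefficient on C6. It reasoned that C6 would be the electrophilic end. C6-C4 should therefore run ahead of C5-C1 at the transition state, with charge spread from C5 into the acyl group. The forecaster thought the chlorinated arm on C6 might temper this slightly. The forecaster judged that the push from the acyl group would dominate. The forecaster expected C5-C1 to be long enough to reflect substantial polarisation. The forecaster judged cyclopentadiene a very reactive diene and the side chain strongly activated. The forecaster concluded that this activation and the cost of substitution at C6 would roughly cancel.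

Now we uncover the calculation.

The source of geometries and energies is OrbMol v2 (a neural network potential). The potential was fitted to ωB97M-V with def2-TZVPD. Energies and geometries both include a correction from a small network taught on like steps at the potential's target DFT level. Gas-phase electronic energy is meant, measured from the two partners' complex.

For the height of the barrier, the calculation finds a 19.4 kcal/mol barrier. The blind forecast of 14.0 kcal/mol for the barrier lies 5.4 kcal/mol under the calculated value. For the whole step we note a reaction energy that comes to -18.4 kcal/mol from start to end of the path. Only one starting conformer and arrangement of the partners was followed.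

We turn to the bonds themselves. GFN2-xTB yielded both the charges and the Wiberg bond orders. The cyclopentadiene frame shows a C4-C7 bond order of 1.42 at the transition state, a C7-C3 bond order of 1.40 and a C3-C1 bond order of 1.48. The substrate's side of the picture shows a C5-C6 bond order of 1.38. Between the partners we read a C6-C4 bond order of 0.37 and a C5-C1 bond order of 0.25.

As a yardstick for the distances, we note the finished bonds, with C6-C4 at 1.57 Å at the path's product end and a C5-C1 distance of 1.58 Å at the end of the path. Next on the board stands a C6-C4 distance of 2.10 Å at the transition state. The guess of 2.08 Å for C6-C4 is 0.02 Å shorter than the calculated value. Then comes a C5-C1 distance of 2.31 Å at the saddle point. The forecast of 2.50 Å for C5-C1 is 0.19 Å longer than the calculated value. The carbonyl group on the alkene lies away from the diene (exo), and the other approach is not told here.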